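Looking at this sulfur-silicon adduct, how far is its barrier corrected, and in which direction?

Start with what sits on the two reacting atoms in the drawing: `CC(C)CC[S@@H+:3][Si-:4](C)C>>CC(C)CC[S:3][SiH:4](C)C`.

As drawn, from left to right, this step is a shift of a hydrogen from sulfur to silicon in the Lewis adduct of a silylene with a single thiol molecule, the second half of the insertion into the S-H bond, computed in the gas phase.

On the left, S3 carries an isopentyl chain, attached through its methylene end, the hydrogen H3, and Si4. This sulfur bears a formal positive charge. Si4 bears a formal negative charge, and its neighbours are S3 and two methyl groups. In the step, S3-H3 breaks and Si4-H3 forms. The product carries no formal charges: Si4 now bears the former H3 beside its two methyl groups and S3, while S3 bears the chain and Si4 alone.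

Measured from the reactant at its lowest located minimum, the two barriers share one level, B3LYP-D3(BJ)/def2-SVP, which also gave geometries and harmonic frequencies; the gas counts as ideal, 1 atm, 298.15 K; in this class one molecule passes through the saddle point. To reach a free energy of activation the electronic barrier is corrected for zero-point energy, for thermal enthalpy and, through minus the temperature times its change, for entropy. A barrier of 7.9 kcal/mol in free energy stands beside this step's electronic barrier of 10.5 kcal/mol: the correction is -2.6 kcal/mol. -0.4 kcal/mol is the entropy term by itself: translation and nearly all rotation of the single molecule carry through to the saddle point unchanged. Among 141 steps of this class the correction runs from -2.8 kcal/mol to -1.7 kcal/mol in four cases of five, with -2.2 kcal/mol as its median; the step told here lies inside that range. To estimate a further step of this class, take 2.2 kcal/mol off its electronic barrier and expect to be within 0.6 kcal/mol, as for at least four in five counted steps. Here: 8.3 kcal/mol with the median correction, 7.9 kcal/mol by the calculation: 0.4 kcal/mol apart, inside the margin.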